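Three bonds are at stake in `N#CC[C:6]1([C:8](=[O:9])[N-:1][Br:7])CC1>>N#CC[C:6]1([N:1]=[C:8]=[O:9])CC1.[Br-:7]`: C6-N1 forms, C6-C8 breaks and N1-Br7 breaks. The step drawn here, read from left to right, is a Hofmann rearrangement of an N-haloamide anion to an isocyanate and a halide ion.

On the left, N1 carries the formal negative charge and holds two neighbours, C8 and Br7. C8 is the carbonyl carbon, double-bonded to O9 and joined to C6. C6 is a ring carbon with four carbon neighbours: C8, a methylene arm that ends in the cyano group, and two atoms of the ring. The drawn ring has three carbon atoms, and it appears on both sides of the arrow. On the right, C6 bears N1 in place of C8. N1 has two neighbours on this side as well, C6 and C8. C8-N1 rises to a double bond, and C8 stands between N1 and O9 with two double bonds. Br7 stands apart as an anion, and it carries the negative charge.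

The drawing gives the bonds and leaves the path open. For that path, energies are given in electronic energy at B3LYP-D3(BJ)/ma-def2-SVP (with p functions on hydrogen) in a conductor-like polarizable continuum model of water and a barrier is counted from the minimum at the reactant end of the path, unless something else is named; the geometries were optimised in that medium too. Bond orders are Wiberg bond orders in the IAO basis and charges are IAO charges.

The atoms to watch along the path are N1, C6 and Br7, with C8 beside them. 26% into the stretch of the path in which the bonds change, the electronic energy at B3LYP-D3(BJ)/ma-def2-SVP (with p functions on hydrogen) in a conductor-like polarizable continuum model of water stands at 13.5 kcal/mol above the minimum at the reactant end of the path; C6-N1 is 2.17 Å long (bond order 0.12), C6-C8 is 1.59 Å long (0.78), N1-Br7 is 2.39 Å long (0.62).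

Where does the transition state lie? The transition state lies at 41% of the stretch of the path in which the bonds change.

How high does it stand? The calculation gives a barrier of 17.5 kcal/mol in electronic energy above the minimum at the reactant end of the path at B3LYP-D3(BJ)/ma-def2-SVP (with p functions on hydrogen) in a conductor-like polarizable continuum model of water. Beside that stands a barrier of 21.6 kcal/mol in electronic energy above the minimum at the reactant end of the path at ωB97M-V/def2-TZVP//B3LYP-D3(BJ)/ma-def2-SVP (with p functions on hydrogen) in a conductor-like polarizable continuum model of water.

How far have the three bonds moved at that saddle point? The three forming and breaking bonds have made 44% of their change in bond order at the transition state, on average: by that measure (under 40% early, over 60% late) it is central; where it lies on the way, in per cent of the stretch, is another measure.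

And where does N1-Br7 stand there, beside C6-N1 and C6-C8? N1-Br7 is further along than C6-N1 at the transition state, and N1-Br7 is further along than C6-C8 at the transition state.

Do the bonds change together or one after the other? Along the path N1-Br7 changes before C6-N1, and along the path C6-C8 and C6-N1 change together. The path runs in one stage.

At what point has each bond made half of its change? N1-Br7 has made half of its change by 34% of the stretch of the path in which the bonds change, C6-C8 has made half of its change by 49% of that stretch, and C6-N1 has made half of its change by 53% of that stretch.

Now read C6-N1, C6-C8 and N1-Br7 once more, at a point beyond the transition state. 96% into the stretch of the path in which the bonds change, the electronic energy at B3LYP-D3(BJ)/ma-def2-SVP (with p functions on hydrogen) in a conductor-like polarizable continuum model of water stands at 22.8 kcal/mol below the minimum at the reactant end of the path; C6-N1 is 1.48 Å long (bond order 0.89), C6-C8 is 2.13 Å long (0.05), N1-Br7 is 3.12 Å long (0.01).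

The path goes on beyond the point at 96% of that stretch: the energy there is still 19.8 kcal/mol above the minimum at the product end of the path. The step as drawn has a -42.6 kcal/mol reaction energy in electronic energy between the minima at the two ends of the path at B3LYP-D3(BJ)/ma-def2-SVP (with p functions on hydrogen) in a conductor-like polarizable continuum model of water.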